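`[CH3:7][OH:3].C/[N:1]=[CH:6]/c1ccc(F)cc1`

Which of the bonds H7-C7, O3-H3, H7-C6 and H3-N1 are made and which are broken in the step `[CH3:7][OH:3].C/[N:1]=[CH:6]/c1ccc(F)cc1>>[CH2:7]=[O:3].C[NH:1][CH2:6]c1ccc(F)cc1`? As drawn, from left to right, this step is an uncatalysed transfer of two hydrogens from an alcohol to an imine. H7-C6 and H3-N1 are the new bonds on the product side; H7-C7 and O3-H3 are gone. The left side holds two molecules: methanol, `[CH3:7][OH:3]`, and the imine `C/[N:1]=[CH:6]/c1ccc(F)cc1`. In methanol, C7 carries three hydrogens, H7 among them, and is bonded to O3, which carries H3. In the imine, N1 carries a methyl group and is double-bonded to C6; C6 carries one hydrogen and a benzene ring with fluorine para to it. H7 passes from C7 to C6, and H3 passes from O3 to N1. C7-O3 rises to a double bond, and C6-N1 drops to a single bond. The right side holds formaldehyde, `[CH2:7]=[O:3]`, in which C7 has two hydrogens and O3 has none, and the amine `C[NH:1][CH2:6]c1ccc(F)cc1`. In the amine, N1 carries the former H3, the methyl group and C6, and C6 carries two hydrogens, the former H7 among them, beside the ring. Each reaction energy is taken between the separate, relaxed molecules of the two sides; the comparison is of electronic energies in the gas phase; one set of geometries, optimised at B3LYP-D3(BJ)/def2-SVP, serves both levels. From B3LYP-D3(BJ)/def2-SVP to B3LYP-D3(BJ)/def2-TZVP this step's reaction energy goes from 3.3 kcal/mol to 5.5 kcal/mol; the shift is +2.2 kcal/mol. Within the class, over 168 counted steps, the shift has its median at +2.1 kcal/mol; +1.2 kcal/mol to +3.2 kcal/mol holds eight of ten; among those counted, this step lies inside that span. Given a further step of the class, the reaction energy at B3LYP-D3(BJ)/def2-TZVP is estimated as the one at B3LYP-D3(BJ)/def2-SVP plus 2.1 kcal/mol, with a margin of 1.1 kcal/mol, as far as that span reaches from the median; it is the shift's spread that the margin measures: how near either level comes to the true value is another matter. Worked on this step, 3.3 kcal/mol plus 2.1 kcal/mol makes 5.4 kcal/mol, where B3LYP-D3(BJ)/def2-TZVP gives 5.5 kcal/mol, a gap of 0.1 kcal/mol, inside the margin.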